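When this diene meets this imide, which of the two approaches, endo or exo, has the smaller hill in front of it, and by how much?

Start with what is drawn. The diene is `FC(F)(F)[C:2]([CH:1]=[CH2:4])=[CH2:7]`, a butadiene that carries a trifluoromethyl group on C2. Its two methylene ends are C4 and C7; C4 hangs on C1, and C7 hangs on the substituted carbon C2. The partner is `O=C1NC(=O)[CH:9]=[CH:8]1`, a five-membered cyclic imide whose ring double bond lies between C8 and C9, each of these carbons next to a carbonyl group. The imide is symmetric about that double bond, so there is no question of which end of the diene goes to which carbon.

The bookkeeping is the same for both approaches. C4-C8 forms and C7-C9 forms. C4-C1 drops to a single bond, C2-C7 drops to a single bond, and C8-C9 drops to a single bond. C1-C2 rises to a double bond. The reacting atoms form a ring of six atoms at the transition state, and the outcome is a cyclohexene fused to the imide ring, with the trifluoromethyl group on the new double bond. The whole change on the endo path reads `FC(F)(F)[C:2]([CH:1]=[CH2:4])=[CH2:7].O=C1NC(=O)[CH:9]=[CH:8]1>>O=C1NC(=O)[C@@H:9]2[CH2:7][C:2](C(F)(F)F)=[CH:1][CH2:4][C@H:8]12`.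

The fork lies in the name of the approach alone. The endo path ends at `O=C1NC(=O)[C@@H]2CC(C(F)(F)F)=CC[C@H]12`, and the exo path ends at `O=C1NC(=O)[C@@H]2CC=C(C(F)(F)F)C[C@H]12`. These are mirror images, and the hand drawn is arbitrary, since each path gives both enantiomers. The bonds made are identical in the two.

That leaves several open questions. With the trifluoromethyl group next to C7 and a plain hydrogen-bearing carbon next to C4, does one new bond run in front of the other? Where along the way does each saddle point sit? Do the two saddle points differ in the bonds and charges at the reacting carbons? And what does each approach have as its barrier?

A word on the yardstick for bonds and charges: the bond orders are of Wiberg's kind, in the IAO basis and the charges are IAO charges, at B3LYP-D3(BJ)/def2-SVP. On the endo path, C7-C9 and C4-C8 are about equally far along at the endo transition state. Turning to the other approach, at the exo transition state, C7-C9 and C4-C8 are about equally far along. As for the position of the saddle points, the transition state is early in both paths. Setting the reacting carbons of both side by side, the two paths are about the same in the share of its change in bond order that C4-C8 has made, the share of its change in bond order that C7-C9 has made, the charge on C4, the charge on C7, the charge on C8 and the charge on C9, all at the transition state.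

Now the energies, and for these a convention is needed: unless something else is named, an energy here is an electronic energy at ωB97M-V/def2-TZVP on geometries from B3LYP-D3(BJ)/def2-SVP in the gas phase, and a barrier is counted from the separated molecules. What comes out of each ring closure is the next thing to ask, and the calculation finds that the reaction energy in electronic energy between the separate, relaxed molecules of the two sides at ωB97M-V/def2-TZVP//B3LYP-D3(BJ)/def2-SVP in the gas phase on the exo path, -51.2 kcal/mol, is higher than that on the endo path, -52.9 kcal/mol. Since enantiomers are equal in energy, that gap can only come from the conformers computed.

Then the barriers from the common zero of separated diene and imide. According to the computed energies, going from the exo path to the endo path lowers the barrier in electronic energy above the separated molecules at ωB97M-V/def2-TZVP//B3LYP-D3(BJ)/def2-SVP in the gas phase by 2.2 kcal/mol, from 14.0 kcal/mol to 11.8 kcal/mol. The verdict is that the endo path is favoured over the exo path, of the paths computed.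

How does the comparison look at the level used for the geometries themselves? There, the barrier in electronic energy above the separated molecules at B3LYP-D3(BJ)/def2-SVP in the gas phase on the exo path, 7.4 kcal/mol, is higher than that on the endo path, 4.7 kcal/mol.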